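Look at the reaction as drawn, `C[C:1](=O)[O:6]/[CH:8]=[N:3]/c1cc(F)cc(F)c1>>C[C:1](=O)[N:3](c1cc(F)cc(F)c1)[CH:8]=[O:6]`, and ask which bonds have to change: N3-C1 forms and O6-C1 breaks. You can read that straight off the labels. C1 is the carbon of the acetyl group. On the left it is attached to O6, on the right to N3. O6 and N3 are attached to C8 on both sides of the arrow, and that link changes too: C8-N3 drops to a single bond, and C8-O6 rises to a double bond. The ring with its two fluorines stays on N3 throughout. The step drawn here, read from left to right, is a Mumm rearrangement.

What does this cost, and how much does the number depend on the level you ask? The saddle point and the minima on both sides were optimised at B3LYP-D3(BJ)/def2-SVP in gas phase, and every other level here is a single point on those geometries. So what are the barrier and the reaction energy at each of them? How far does each level stand from the geometry's own?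

Start with the convention: unless something else is named, an energy here is an electronic energy at B3LYP-D3(BJ)/def2-SVP in the gas phase, and a barrier is counted from the reactant at its lowest located minimum. The geometry's own level has a barrier above the reactant at its lowest located minimum, in electronic energy at B3LYP-D3(BJ)/def2-SVP in the gas phase that comes to 18.5 kcal/mol. What about the same functional with another basis set? That single point brings a barrier above the reactant at its lowest located minimum, in electronic energy at B3LYP-D3(BJ)/6-31G(d)//B3LYP-D3(BJ)/def2-SVP in the gas phase that comes to 18.3 kcal/mol. Now change the functional on that basis set, and you get a barrier above the reactant at its lowest located minimum, in electronic energy at M06-2X/6-31G(d)//B3LYP-D3(BJ)/def2-SVP in the gas phase that comes to 23.7 kcal/mol. Take a third functional on the basis set you began with: here the calculation has a barrier above the reactant at its lowest located minimum, in electronic energy at ωB97X-D/def2-SVP//B3LYP-D3(BJ)/def2-SVP in the gas phase that comes to 21.2 kcal/mol. The last single point keeps that functional with another basis set and brings a barrier above the reactant at its lowest located minimum, in electronic energy at ωB97X-D/def2-TZVP//B3LYP-D3(BJ)/def2-SVP in the gas phase that comes to 20.7 kcal/mol.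

Now the product, in the same order. Where does it lie against the reactant? The geometry's own level has a reaction energy between the reactant and the product, each at its lowest located minimum, in electronic energy at B3LYP-D3(BJ)/def2-SVP in the gas phase that comes to -15.2 kcal/mol. Next stands a reaction energy between the reactant and the product, each at its lowest located minimum, in electronic energy at B3LYP-D3(BJ)/6-31G(d)//B3LYP-D3(BJ)/def2-SVP in the gas phase that comes to -14.1 kcal/mol. The third level brings a reaction energy between the reactant and the product, each at its lowest located minimum, in electronic energy at M06-2X/6-31G(d)//B3LYP-D3(BJ)/def2-SVP in the gas phase that comes to -13.3 kcal/mol. With the fourth you have a reaction energy between the reactant and the product, each at its lowest located minimum, in electronic energy at ωB97X-D/def2-SVP//B3LYP-D3(BJ)/def2-SVP in the gas phase that comes to -16.2 kcal/mol. The fifth brings a reaction energy between the reactant and the product, each at its lowest located minimum, in electronic energy at ωB97X-D/def2-TZVP//B3LYP-D3(BJ)/def2-SVP in the gas phase that comes to -14.1 kcal/mol.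

Return to the barrier, and set each single point against the geometry's own level, again in the same order. Take the shared functional to begin with: in electronic energy in the gas phase, the change from B3LYP-D3(BJ)/def2-SVP to B3LYP-D3(BJ)/6-31G(d)//B3LYP-D3(BJ)/def2-SVP moves the barrier, counted from the reactant at its lowest located minimum, by 0.2 kcal/mol, which counts as about the same. Now the second functional: in electronic energy in the gas phase, the change from B3LYP-D3(BJ)/def2-SVP to M06-2X/6-31G(d)//B3LYP-D3(BJ)/def2-SVP raises the barrier, counted from the reactant at its lowest located minimum, by 5.2 kcal/mol. Then the third functional on each of its two basis sets. On the one you began with, in electronic energy in the gas phase, the change from B3LYP-D3(BJ)/def2-SVP to ωB97X-D/def2-SVP//B3LYP-D3(BJ)/def2-SVP raises the barrier, counted from the reactant at its lowest located minimum, by 2.7 kcal/mol. On the other, in electronic energy in the gas phase, the change from B3LYP-D3(BJ)/def2-SVP to ωB97X-D/def2-TZVP//B3LYP-D3(BJ)/def2-SVP raises the barrier, counted from the reactant at its lowest located minimum, by 2.2 kcal/mol.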